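`[CH2:6]=[S+:7][O-:1].C/[CH:2]=[CH:9]\c1cc(F)cc(F)c1`

C6-C9 and O1-C2 are the two bonds to make in `[CH2:6]=[S+:7][O-:1].C/[CH:2]=[CH:9]\c1cc(F)cc(F)c1>>C[C@@H:2]1[O:1][S:7][CH2:6][C@@H:9]1c1cc(F)cc(F)c1`. As drawn, from left to right, this step is a 1,3-dipolar cycloaddition of a sulfine (a thiocarbonyl oxide) to an alkene. Left side to begin with. The sulfine is a chain of three atoms: a methylene carbon, C6, double-bonded to S7, which carries the formal plus charge, and then O1, singly bonded to S7, with the formal minus charge. Its partner is an open-chain alkene with C2 and C9 as the two double-bonded carbons. C2 bears a methyl group and one hydrogen. C9 bears one hydrogen and a phenyl ring with a fluorine at each of its two meta positions. The methyl group and the aryl ring stand cis across the double bond as drawn. Right side: one neutral molecule with no formal charges, built on a saturated five-membered ring of O1, S7, C6, C9 and C2. The methylene end of the sulfine is now tied to the aryl-bearing carbon, and its oxygen to the methyl-bearing carbon. Nothing breaks outright as drawn. C6-S7 drops to a single bond, and C9-C2 drops to a single bond. C2 and C9 are both stereocentres in the drawing. Both levels are run on one set of geometries, from B3LYP-D3(BJ)/def2-SVP; reaction energies are differences between the separate, relaxed molecules of the two sides; all energies are electronic energies in the gas phase. This step's reaction energy is -46.5 kcal/mol at B3LYP-D3(BJ)/def2-SVP and -38.2 kcal/mol at ωB97M-V/def2-TZVP, a shift of +8.3 kcal/mol. Within the class, over 512 counted steps, shifts run from +6.5 kcal/mol to +9.6 kcal/mol in eight cases of ten, with a median of +8.1 kcal/mol; this step is among those counted and lies inside that span. As to a further step of the class, the reaction energy at ωB97M-V/def2-TZVP is estimated as the one at B3LYP-D3(BJ)/def2-SVP plus 8.1 kcal/mol, give or take 1.6 kcal/mol, as far as that span reaches from the median; such a margin covers the move from one level to the other and says nothing of the error left at the second. This step by the rule: -46.5 kcal/mol plus 8.1 kcal/mol comes to -38.4 kcal/mol; the value computed at ωB97M-V/def2-TZVP is -38.2 kcal/mol; 0.2 kcal/mol apart, inside the margin.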